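The two partners are `N[C:5](N)=[NH:7]` and `C[CH2:8][OH:3]`. In the first, C5 carries two amino groups and is doubly bonded to N7, which bears one hydrogen. In the second, C8 carries a methyl group, the hydrogen H8 and the oxygen O3, and O3 carries H3. The products are `C[CH:8]=[O:3]` and `N[CH:5](N)[NH2:7]`.

Which bonds must change? H3-O3 breaks and N7-H3 forms, so one hydrogen passes from oxygen to nitrogen. H8-C8 breaks and C5-H8 forms, so the other hydrogen passes from carbon to carbon. C8-O3 rises to a double bond, and C5-N7 drops to a single bond. The reacting atoms C8, H8, C5, N7, H3 and O3 form a ring of six atoms at the transition state.

What would one expect from the structures alone? The forecaster reasoned that the two amino groups push electron density toward C5, so that C5 should accept H8 reluctantly. It reasoned that this should add to a barrier already expected to be demanding for an uncatalysed double hydrogen transfer. The forecaster judged the hydrogen on oxygen to be the more mobile one and N7 to be quite basic, so that H3 should move ahead of H8. The forecaster thought that the starting material would give up stabilisation on the way to the product, so the transition state should come late. With one hydrogen expected to go and the other to follow over a single saddle, the path should run in two stages.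

Two conventions are needed for the walk along the path. For the energies, the level is B3LYP-D3(BJ)/def2-SVP in the gas phase and the energies are given in electronic energy, unless something else is named; a barrier is counted from the complex of the two partners. For the bonds, by bond order is meant the Wiberg bond order in the IAO basis, by charge the IAO charge.

Where do the four bonds to hydrogen stand near the reactant end? The calculation gives a point there: 2% into the stretch of the path in which the bonds change, the electronic energy at B3LYP-D3(BJ)/def2-SVP in the gas phase stands at 22.7 kcal/mol above the complex of the two partners; C5-H8 is 1.89 Å long (bond order 0.04), N7-H3 is 1.56 Å long (0.20), H8-C8 is 1.10 Å long (0.90), H3-O3 is 1.01 Å long (0.68).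

The next thing to look at is the top of the path, and what it costs to reach it. The calculation gives a 47.1 kcal/mol barrier in electronic energy above the complex of the two partners at B3LYP-D3(BJ)/def2-SVP in the gas phase. On the same geometries it gives a 51.4 kcal/mol barrier in electronic energy above the complex of the two partners at ωB97M-V/def2-TZVP//B3LYP-D3(BJ)/def2-SVP in the gas phase. On the height, the blind forecast of 44.0 kcal/mol for the barrier in electronic energy above the complex of the two partners at B3LYP-D3(BJ)/def2-SVP in the gas phase came out 3.1 kcal/mol too low.

Where in the stretch of bond changes does this top lie? According to the calculation, the transition state comes at 44% of the stretch of the path in which the bonds change. On the position, the blind forecast that the transition state would be late does not hold: judged by how far the bond changes have come, the transition state is central.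

Do the two hydrogens travel at once or in sequence? For the hydrogen leaving oxygen, H3-O3 reaches half of its change at 23% of the stretch of the path in which the bonds change, and N7-H3 reaches half of its change at 23% of that stretch. For the hydrogen leaving carbon, H8-C8 reaches half of its change at 48% of that stretch, and C5-H8 reaches half of its change at 50% of that stretch. On the sequence, the blind forecast that H3-O3 would change before C5-H8 along the path holds: along the path C5-H8 lags behind H3-O3.

Does that sequence split the path into separate parts? On the shape of the path, the forecast that the path would run in two stages does not hold: along the path the bonds change in one stage.

What remains is the product end, where the same four bonds and the energy can be looked at once again. The calculation gives this point: 98% into the stretch of the path in which the bonds change, the electronic energy at B3LYP-D3(BJ)/def2-SVP in the gas phase stands at 31.8 kcal/mol above the complex of the two partners; C5-H8 is 1.12 Å long (bond order 0.84), N7-H3 is 1.02 Å long (0.88), H8-C8 is 1.83 Å long (0.07), H3-O3 is 1.95 Å long (0.04).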